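`CC1=NN[C:5]([OH:2])([CH3:6])C1`

The bonds to be made and broken, with one that changes its order, are C6-H2, O2-H2, C5-C6 and C5-O2 in `CC1=NN[C:5]([OH:2])([CH3:6])C1>>CC1=NN[C:5](=[O:2])C1.[CH4:6]`. This step is classed by the bonds that change in it: a carbon-hydrogen bond forms, a carbon-carbon bond breaks, a hydrogen-oxygen bond breaks and a carbon-oxygen single bond becomes a double bond; the other members are steps that start from one molecule, taken from two public data sets and computed anew, that share this pattern. Of a structure only the changing bonds, and which of them have an atom in common, decide on membership; 10 non-hydrogen atoms is the largest member's size.

The reactant is a pyrazoline: a five-membered ring of three carbons and two adjacent nitrogens. One nitrogen is joined by a double bond to the ring carbon that bears a methyl group, and the other nitrogen bears a hydrogen. C5 is the saturated ring carbon between that second nitrogen and the ring methylene group. Outside the ring, C5 carries two substituents: the hydroxyl group, made up of O2 and its hydrogen H2, and the methyl group, whose carbon is C6. O2-H2 breaks and C5-C6 breaks. C6-H2 forms between the hydroxyl hydrogen and the methyl carbon, and C5-O2 rises to a double bond. At the saddle point, C5, O2, H2 and C6 form a ring of four atoms. The products are methane, in which C6 now bears the former H2, and a pyrazolone, whose C5 bears O2 as a carbonyl oxygen.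

B3LYP-D3(BJ)/def2-SVP, gas phase, for energies, geometries and harmonic frequencies alike; in this class one molecule passes through the saddle point, and both barriers count from the minimum at the reactant end of the path. Zero-point energy is what a molecule's vibrations keep at absolute zero; a barrier takes in its change from starting point to saddle point. This step's barrier goes from 69.1 kcal/mol in electronic energy to 63.2 kcal/mol with zero-point energy: by -5.9 kcal/mol. 191 steps counted for the class: a median correction of -4.9 kcal/mol, four in five between -5.7 kcal/mol and -3.9 kcal/mol; this step's correction lies under that range. For a further step of the class: its electronic barrier less 4.9 kcal/mol, margin 1.0 kcal/mol: enough in at least four of five counted steps. Tried on this step: 69.1 kcal/mol with 4.9 kcal/mol taken off comes to 64.2 kcal/mol; the calculation gives 63.2 kcal/mol: 1.0 kcal/mol off, inside the margin; the margin is the greater distance from the median to an end of the range, so a step past the end nearer the median may still fall inside it.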